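On seeing `O=c1o[cH:9][cH:3][cH:8][cH:7]1.O=C/[CH:1]=[CH:5]/C(F)(F)F>>O=C[C@@H:1]1[C@@H:9]2OC(=O)[C@@H:7]([CH:8]=[CH:3]2)[C@H:5]1C(F)(F)F`, the forecaster reasoned that the six-membered ring should serve as the four-carbon diene and that the double bond of the other molecule should serve as the two-carbon part.

The step drawn here, read from left to right, is a Diels-Alder reaction of a 2-pyrone with an alkene.

Partner A is `O=c1[cH:7][cH:8][cH:3][cH:9]o1`, which bears C3, C7, C8 and C9, and partner B is `O=C/[CH:1]=[CH:5]/C(F)(F)F`, which bears C1 and C5. Reading the drawing, for my own later use: C9 sits next to the ring oxygen, C7 next to the ring carbonyl carbon, C1 carries the aldehyde and C5 the trifluoromethyl group. The new bonds are C7-C5 and C9-C1, C8-C3 rises to a double bond, and C5-C1, C7-C8 and C3-C9 drop to single bonds. In the transition state here, the aldehyde carbonyl group is s-trans to the reacting C5-C1 double bond.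

The forecaster reasoned that both partners should be electron poor and that orbital matching should be only moderate. It expected the diene to pay for giving up its delocalization as well, so it guessed a barrier that would be real but not prohibitive. For the two lengths, the forecaster argued that the ring oxygen should push electron density toward C9, which is probably mistaken, as that oxygen's donation goes mainly to C3 and C7. It expected the trifluoromethyl group to get in the way at C5. On that reasoning, both influences should point one way, with C9-C1 the shorter bond and C7-C5 the longer one. The forecaster concluded that the reaction should release only limited energy once the ring lost its delocalization. It reasoned that this, with the barrier it had in mind, should put the transition state near the middle of the path.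

Time for the calculation. The setting, unless another is named: electronic energy, ωB97M-V/def2-TZVP//B3LYP-D3(BJ)/def2-SVP, the gas phase, with a barrier measured from the separated molecules. The path runs in one stage, and the saddle point has a single imaginary frequency of 440i cm-1.

Start with what the climb costs. Getting into position takes 21.2 kcal/mol of electronic energy to distort partner A into its transition-state shape at B3LYP-D3(BJ)/def2-SVP in the gas phase. Partner B needs 14.7 kcal/mol of electronic energy to distort partner B into its transition-state shape at B3LYP-D3(BJ)/def2-SVP in the gas phase. Against these stands an electronic interaction energy of -23.6 kcal/mol between the two distorted partners at the transition state at B3LYP-D3(BJ)/def2-SVP in the gas phase. The 21.2 kcal/mol of electronic energy to distort partner A, the 14.7 kcal/mol of electronic energy to distort partner B and the electronic interaction energy of -23.6 kcal/mol between them add up to the barrier of 12.3 kcal/mol in electronic energy above the separated molecules at B3LYP-D3(BJ)/def2-SVP in the gas phase. The climb in the main setting of these notes comes out as a barrier of 17.3 kcal/mol in electronic energy above the separated molecules at ωB97M-V/def2-TZVP//B3LYP-D3(BJ)/def2-SVP in the gas phase. The blind forecast of 23.0 kcal/mol for the barrier in electronic energy above the separated molecules at ωB97M-V/def2-TZVP//B3LYP-D3(BJ)/def2-SVP in the gas phase proved 5.7 kcal/mol too high. The step as a whole carries a -29.6 kcal/mol reaction energy in electronic energy between the separate, relaxed molecules of the two sides at ωB97M-V/def2-TZVP//B3LYP-D3(BJ)/def2-SVP in the gas phase.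

Now the two new bonds at the saddle point. The optimised structure has a C7-C5 distance of 2.16 Å at the transition state. The forecast of 2.38 Å for C7-C5 proved 0.22 Å too long. On the oxygen side of the ring, the calculation places a C9-C1 distance of 2.22 Å. The forecast of 2.14 Å for C9-C1 proved 0.08 Å too short, which counts as a hit. The guess that C9-C1 would be the shorter of the two bonds did not hold.

Remaining question: how far along the path is the saddle point? The bond orders are of Wiberg's kind, in the IAO basis and the charges are IAO charges, at B3LYP-D3(BJ)/def2-SVP. The two new bonds carry a bond order of 0.41 for C7-C5 at the transition state and a bond order of 0.35 for C9-C1. The ring bonds of partner A stand at a bond order of 1.49 for C8-C3, a bond order of 1.33 for C7-C8 and a bond order of 1.35 for C3-C9. In partner B, the old double bond shows a bond order of 1.38 for C5-C1. C7-C5 has made 43% of its change in bond order, and C9-C1 has made 37% of its change in bond order. On average the two forming bonds stand at 40% of their change in bond order. The blind forecast that the transition state would be central holds: the saddle point is central.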